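Which bonds have to be made and broken in `COC(=O)[c:5]1[n:8][n:6][cH:11][n:2][n:7]1.CC[C:9]#[C:4]C>>CC[C:9]1=[C:4](C)[C@@:5]2(C(=O)OC)[N:8]=[N:6][C@@H:11]1[N:2]=[N:7]2`?

The step drawn here, read from left to right, is a Diels-Alder reaction of an azine with an alkyne. Two bonds have to be made, C5-C4 and C11-C9, and none has to be broken outright: as drawn, every other change is a change of bond order between atoms that stay joined.

Take the left side molecule by molecule. The first is a tetrazine, a six-membered ring of four nitrogen atoms and two carbon atoms. Its two carbons are C5 and C11, which stand opposite each other across the ring, with C5 carrying a methyl ester group and C11 carrying a hydrogen. The second molecule is an alkyne of five carbons. Its triple bond is C4-C9, with a methyl group on C4 and an ethyl group on C9. The new bond C5-C4 links the ester-bearing ring carbon to the methyl-bearing alkyne carbon, and the new bond C11-C9 links the hydrogen-bearing ring carbon to the ethyl-bearing alkyne carbon.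

The right side is a single bicyclic molecule. C5 and C11 are its bridgeheads, and three bridges of two atoms each span them: C4 and C9, N8 and N6, N7 and N2. N7-N2 and N8-N6 each rise to a double bond. C5-N7, C5-N8, N2-C11 and N6-C11 each drop to a single bond. C4-C9 is drawn as a double bond in this product. C5 and C11 each carry four single bonds here, and both are drawn as stereocentres.

Everything here is at B3LYP-D3(BJ)/def2-SVP in the gas phase, the geometries and harmonic frequencies too; for both reaction energies the reactant side's energy is taken off the product side's: a difference between the separate, relaxed molecules of the two sides; in this class two molecules become one; each species counts as an ideal gas at 1 atm, 298.15 K; what is called the entropy term is minus the temperature times the change of entropy: plus where entropy is lost, minus where it is gained. This step's reaction energy: -40.4 kcal/mol in electronic energy, -21.5 kcal/mol in free energy; the correction is +18.9 kcal/mol. By itself the entropy term is +16.9 kcal/mol: of two molecules' translation and rotation only one molecule's is left in the product; the rest of the correction, +2.0 kcal/mol, is zero-point energy and thermal enthalpy. Over 30,148 computed steps of every class in which two molecules become one (up to 28 non-hydrogen atoms), the corrections have +18.1 kcal/mol as their median, and four in five of them lie from +16.0 kcal/mol to +19.8 kcal/mol; a step of an unknown class can go by the rule by the count of molecules: add 18.1 kcal/mol to its electronic reaction energy, with a margin of 2.1 kcal/mol. That margin comes from the classes counted, most of them cycloadditions, and does not hold for every class: many steps that join two molecules add only about 15 kcal/mol. +17.7 kcal/mol is the median correction of 182 counted steps of this one class; four in five of them lie from +15.7 kcal/mol to +19.3 kcal/mol; the step told here stands inside that range. For a further step of the class: add 17.7 kcal/mol to its electronic reaction energy to obtain the one in free energy; margin 2.0 kcal/mol (that range's widest reach from the median: at least four in five of the counted corrections are inside that margin); neither margin says how accurate a reaction energy is at this level: each measures the spread of the correction. For this step the count of molecules alone leads to -22.3 kcal/mol, the calculation to -21.5 kcal/mol: a gap of 0.8 kcal/mol, inside the count's margin of 2.1 kcal/mol. With the class's median instead, -40.4 kcal/mol plus 17.7 kcal/mol makes -22.7 kcal/mol, 1.2 kcal/mol away from the computed -21.5 kcal/mol, inside the class's margin of 2.0 kcal/mol; here the rule by the count of molecules comes nearer.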